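Bonds to sort out in `C[C@@H:7]1[N:5]=[N:6][CH2:4][CH:3]=[C:9]1C1CC1>>C/[CH:7]=[C:9](\C1CC1)[CH:3]=[CH2:4].[N:5]#[N:6]`: C7-N5 and C4-N6 break, C7-C9 and C3-C4 each rise to a double bond, C9-C3 drops to a single bond, and N6-N5 rises to a triple bond. No two atoms that were apart get joined here. The ring as drawn has six atoms: C7, N5, N6, C4, C3 and C9. C7 carries the methyl group and C9 the cyclopropyl group, and both groups stay on those carbons in the open-chain product.

As drawn, from left to right, this step is a retro-Diels-Alder loss of dinitrogen from a 3,6-dihydropyridazine to a diene.

The saddle point and the minima on both sides were optimised at B3LYP-D3(BJ)/def2-SVP, and every other level is a single point on those geometries. How high is the barrier at each level? What reaction energy comes out at each? How far does each barrier differ from the one at the geometry's own level?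

Barriers are counted from the reactant at its lowest located minimum; unless something else is named they are given in electronic energy, in the gas phase, at B3LYP-D3(BJ)/def2-SVP. Starting from the geometry's own level, the step costs a barrier of 9.8 kcal/mol in electronic energy above the reactant at its lowest located minimum at B3LYP-D3(BJ)/def2-SVP in the gas phase.

Now the single points, starting with a pair on two basis sets, then three more. The first of the pair brings a barrier of 13.6 kcal/mol in electronic energy above the reactant at its lowest located minimum at PBE0-D3(BJ)/def2-SVP//B3LYP-D3(BJ)/def2-SVP in the gas phase. The second, on the other basis set, brings a barrier of 12.2 kcal/mol in electronic energy above the reactant at its lowest located minimum at PBE0-D3(BJ)/def2-TZVP//B3LYP-D3(BJ)/def2-SVP in the gas phase. The third single point yields a barrier of 11.8 kcal/mol in electronic energy above the reactant at its lowest located minimum at M06-2X/6-311+G(d,p)//B3LYP-D3(BJ)/def2-SVP in the gas phase. The fourth yields a barrier of 13.5 kcal/mol in electronic energy above the reactant at its lowest located minimum at ωB97X-D/6-311+G(d,p)//B3LYP-D3(BJ)/def2-SVP in the gas phase. For the last one the calculation gives a barrier of 12.9 kcal/mol in electronic energy above the reactant at its lowest located minimum at ωB97M-V/def2-TZVP//B3LYP-D3(BJ)/def2-SVP in the gas phase.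

Now the whole step, from the ring to the diene and dinitrogen. The geometry's own level comes to a reaction energy of -29.7 kcal/mol in electronic energy between the separate, relaxed molecules of the two sides at B3LYP-D3(BJ)/def2-SVP in the gas phase. The single points in the same order start with a reaction energy of -22.0 kcal/mol in electronic energy between the separate, relaxed molecules of the two sides at PBE0-D3(BJ)/def2-SVP//B3LYP-D3(BJ)/def2-SVP in the gas phase. Next comes a reaction energy of -26.5 kcal/mol in electronic energy between the separate, relaxed molecules of the two sides at PBE0-D3(BJ)/def2-TZVP//B3LYP-D3(BJ)/def2-SVP in the gas phase. The third entry in my notes is a reaction energy of -34.3 kcal/mol in electronic energy between the separate, relaxed molecules of the two sides at M06-2X/6-311+G(d,p)//B3LYP-D3(BJ)/def2-SVP in the gas phase. The fourth is a reaction energy of -31.8 kcal/mol in electronic energy between the separate, relaxed molecules of the two sides at ωB97X-D/6-311+G(d,p)//B3LYP-D3(BJ)/def2-SVP in the gas phase. The last is a reaction energy of -34.5 kcal/mol in electronic energy between the separate, relaxed molecules of the two sides at ωB97M-V/def2-TZVP//B3LYP-D3(BJ)/def2-SVP in the gas phase.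

Back to the barriers, this time as shifts, in the same order. Taking the pair in turn, set against B3LYP-D3(BJ)/def2-SVP, PBE0-D3(BJ)/def2-SVP//B3LYP-D3(BJ)/def2-SVP raises the barrier, counted from the reactant at its lowest located minimum, by 3.8 kcal/mol, both in electronic energy in the gas phase. For the second of the pair, set against B3LYP-D3(BJ)/def2-SVP, PBE0-D3(BJ)/def2-TZVP//B3LYP-D3(BJ)/def2-SVP raises the barrier, counted from the reactant at its lowest located minimum, by 2.4 kcal/mol, both in electronic energy in the gas phase. With the third single point, set against B3LYP-D3(BJ)/def2-SVP, M06-2X/6-311+G(d,p)//B3LYP-D3(BJ)/def2-SVP raises the barrier, counted from the reactant at its lowest located minimum, by 2.0 kcal/mol, both in electronic energy in the gas phase. With the fourth, set against B3LYP-D3(BJ)/def2-SVP, ωB97X-D/6-311+G(d,p)//B3LYP-D3(BJ)/def2-SVP raises the barrier, counted from the reactant at its lowest located minimum, by 3.8 kcal/mol, both in electronic energy in the gas phase. And for the last, set against B3LYP-D3(BJ)/def2-SVP, ωB97M-V/def2-TZVP//B3LYP-D3(BJ)/def2-SVP raises the barrier, counted from the reactant at its lowest located minimum, by 3.1 kcal/mol, both in electronic energy in the gas phase.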